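The question is how far along its path the saddle point of the step `C[CH:5]=[C:8]=O.O=[C:2]=[CH:9]C(F)(F)F>>C[C@H:5]1[C:8](=O)[C@H:9](C(F)(F)F)[C:2]1=O` lies, how that goes with the reaction energy, and whether this step goes with its class.

Two bonds have to be made, C5-C2 and C8-C9. No bond has to be broken outright. Instead, C5-C8 drops to a single bond, and C9-C2 drops to a single bond. As drawn, from left to right, this step is a [2+2] cycloaddition of two ketenes to a cyclobutane-1,3-dione.

The molecule `C[CH:5]=[C:8]=O` is methylketene. Its carbon C5 carries a methyl group and one hydrogen and is double-bonded to C8, and C8 carries a doubly bonded oxygen and no other group. The molecule `O=[C:2]=[CH:9]C(F)(F)F` is trifluoromethylketene. Its carbon C9 carries a trifluoromethyl group and one hydrogen and is double-bonded to C2, and C2 carries a doubly bonded oxygen and no other group. The three fluorine atoms stand on the carbon bonded to C9, one bond removed from that reacting atom. Each ketene therefore brings one substituted end, C5 or C9, and one central carbon bound to oxygen, C8 or C2.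

The new bonds pair these carbons crosswise. C5-C2 joins the methyl-bearing end of methylketene to the central carbon of trifluoromethylketene. C8-C9 joins the central carbon of methylketene to the end of trifluoromethylketene that bears the trifluoromethyl group. Each new bond thus links a substituted end to a central carbon, and neither links two ends or two central carbons.

The product `C[C@H:5]1[C:8](=O)[C@H:9](C(F)(F)F)[C:2]1=O` holds a four-membered ring. Going round that ring, one meets C5, C8, C9 and C2, and then C5 again. The two carbonyl carbons, C8 and C2, keep their oxygens and are bonded to each other through C5 on one side and through C9 on the other. C5 keeps its methyl group and its hydrogen, and C9 keeps its trifluoromethyl group and its hydrogen. Both are drawn as stereocentres with a defined configuration.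

Energies are electronic, at B3LYP-D3(BJ)/def2-SVP in the gas phase, counted from the complex of the two partners; how far a bond has come means the share made of its change in Wiberg bond order between the path's two ends. The barrier comes to 16.8 kcal/mol, the reaction energy to -23.4 kcal/mol. At the saddle point C5-C2 measures 1.66 Å (bond order 0.73) and C8-C9 measures 2.55 Å (bond order 0.18). The 68 steps of its class, computed alike, have a median of 39% for how far the two forming bonds have come at the saddle point, and eight of ten lie between 29% and 47%; here it is 48% on the mean: this step lies at the upper edge of that span, within a point of its end. Up to a reaction energy of -27.8 kcal/mol, their median, these steps make up the more downhill half, with saddle points at a median of 33%; the other half at 43%: in this class the bonds have come less far at the saddle points of the more downhill steps; this step is of the less downhill half. The 87 classes computed alike, cut in three by their median reaction energies: in the most downhill third (-107.9 kcal/mol to -31.5 kcal/mol) the classes' saddle points lie at a median of 27%, in the middle third at 39%, in the third at the uphill end (-9.5 kcal/mol to +39.7 kcal/mol) at 51%; this step's class, at -27.8 kcal/mol, is of the middle third; for related steps textbooks know this direction, the more downhill the earlier the saddle point, as the Hammond postulate. Over the steps of this step's class the bond in C5-C2's place is the further along at the saddle point in 99 of every 100, the one in C8-C9's place in 1; in 0 the two are level or no call can be made; in this step C5-C2 is the further along. Eight of ten or more of the steps of this step's class keep within 10 points of its median; allow for as much on a next step of the class; less far the more downhill that next step is.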